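Begin with the groups on the reacting atoms. In `Fc1ccc([C:4]#[N+:2][O-:5])cc1.C/[CH:1]=[CH:9]/Br>>C[C@@H:1]1[C:4](c2ccc(F)cc2)=[N:2][O:5][C@H:9]1Br`, C4 carries a fluorophenyl ring and is tied through N2 to the formally negative O5. C1 bears a methyl group and C9 bears bromine, on opposite sides of the double bond. For naming, partner A is `[O-:5][N+:2]#[C:4]c1ccc(F)cc1`, which bears N2, C4 and O5, and partner B is `C/[CH:1]=[CH:9]/Br`, which bears C1 and C9.

Which bonds must change? C4-C1 forms and O5-C9 forms, so a ring of five atoms closes. In the drawn product C4-N2 drops to a double bond and C1-C9 drops to a single bond.

What would one anticipate from the structures alone? The forecaster reasoned that the pull of bromine should leave C1 as the end of the alkene keener to give electrons. It reasoned that this end should pair with the carbon end of the dipole. The forecaster thought that the carbon-carbon contact was the main orbital interaction, so that bond should run ahead of the oxygen end. It reasoned that the methyl group and the bromine should shrink this lead, but that they should not reverse it. On the energy, the forecaster judged that an alkene substituted at both ends and carrying a halogen should be more sluggish than a terminal one. The forecaster thought that the aryl group would steady the dipole and add to the climb.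

How close are the partners at the saddle point? The optimised structure has lengths of 2.17 Å for C4-C1 and 2.35 Å for O5-C9 at the transition state. For the carbon-carbon distance, the forecast of 2.20 Å for C4-C1 came out 0.03 Å too long, which counts as a hit. The forecast of 2.40 Å for O5-C9 came out 0.05 Å too long, which counts as a hit.

How far has each contact come? A word on definitions: the charges are IAO charges and the bond orders are of Wiberg's kind, in the IAO basis, at B3LYP-D3(BJ)/def2-SVP. By that count, the bond order of C4-C1 at the transition state, 0.32, is larger than that of O5-C9, 0.22. On the sequence, along the path C4-C1 changes before O5-C9, and the path runs in one stage. As to the ranking of the two bonds, the blind forecast that C4-C1 would be further along than O5-C9 at the transition state has the numbers leaning in its favour: they put C4-C1 ahead, though not by enough on every measure for a firm call.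

What does it cost to bend each partner into shape? The convention comes here: what follows is electronic energy at ωB97M-V/def2-TZVP on geometries from B3LYP-D3(BJ)/def2-SVP in the gas phase wherever nothing else is named, with each barrier counted from the separated molecules. In the calculation, the electronic distortion energy of partner B at B3LYP-D3(BJ)/def2-SVP in the gas phase, 6.1 kcal/mol, is smaller than that of partner A, 20.0 kcal/mol. Set against these costs is an electronic interaction energy of -15.2 kcal/mol between the two distorted partners at the transition state at B3LYP-D3(BJ)/def2-SVP in the gas phase.

How high is the climb? The calculation finds a 15.8 kcal/mol barrier in electronic energy above the separated molecules at ωB97M-V/def2-TZVP//B3LYP-D3(BJ)/def2-SVP in the gas phase. The step ends with a reaction energy of -52.4 kcal/mol in electronic energy between the separate, relaxed molecules of the two sides at ωB97M-V/def2-TZVP//B3LYP-D3(BJ)/def2-SVP in the gas phase. Concerning the barrier, the blind forecast of 14.0 kcal/mol for the barrier in electronic energy above the separated molecules at ωB97M-V/def2-TZVP//B3LYP-D3(BJ)/def2-SVP in the gas phase came out 1.8 kcal/mol too low, which counts as a hit.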